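Which bonds change in this step, how high is its barrier, and where on the path does its transition state lie?

The alcohol `[CH3:5][OH:3]` has O3 and H5 on C5, and H3 sits on O3. The aldehyde `CC(C)([CH:6]=[O:9])c1ccccc1F` has O9 double-bonded to C6. Next to C6 stands a quaternary carbon with two methyl groups and a benzene ring, and that ring carries fluorine on the carbon next to its point of attachment. The step as drawn is `[CH3:5][OH:3].CC(C)(c1ccccc1F)[CH:6]=[O:9]>>[CH2:5]=[O:3].CC(C)(c1ccccc1F)[CH2:6][OH:9]`. The step drawn here, read from left to right, is an uncatalysed transfer of two hydrogens from an alcohol to a carbonyl group. Reading the two sides, H5 moves from C5 to C6 and H3 moves from O3 to O9. H5-C5 and O3-H3 break, H5-C6 and H3-O9 form, C5-O3 rises to a double bond and C6-O9 drops to a single bond.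

From the structures alone, the forecaster reasoned that the step would trade a stabilized alcohol for a poorly stabilized carbonyl. It concluded that the exchange would be uphill. A step of that kind should have a late transition state, with H5 already close to C6. The forecaster thought that proton motion between two oxygens would be cheap. It expected H3 to reach O9 before H5 left C5. The path should then run in two stages around a single saddle. The forecaster assumed that no metal or acid would be there to polarize the carbonyl. It judged that a poor donor and a shielded acceptor would do nothing to ease the climb.

Now the path itself. Unless something else is named, an energy here is an electronic energy at B3LYP-D3(BJ)/def2-SVP in the gas phase, and a barrier is counted from the complex of the two partners. Bond orders are Wiberg bond orders in the IAO basis. On the climb, H5 and H3 are the atoms to watch: 25% into the stretch of the path in which the bonds change, the electronic energy at B3LYP-D3(BJ)/def2-SVP in the gas phase stands at 19.4 kcal/mol above the complex of the two partners; H5-C6 is 1.72 Å long (bond order 0.11), H3-O9 is 1.50 Å long (0.15), H5-C5 is 1.12 Å long (0.84), O3-H3 is 0.98 Å long (0.72).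

Where does the transition state lie? The transition state lies at 51% of the stretch of the path in which the bonds change. The blind forecast that the transition state would be late does not hold: judged by how far the bond changes have come, the transition state is central.

The saddle carries a barrier in electronic energy above the complex of the two partners at B3LYP-D3(BJ)/def2-SVP in the gas phase that comes to 32.9 kcal/mol. Beside it stands a barrier in electronic energy above the complex of the two partners at ωB97M-V/def2-TZVP//B3LYP-D3(BJ)/def2-SVP in the gas phase that comes to 38.4 kcal/mol. On the height of the saddle, the blind forecast of 38.0 kcal/mol for the barrier in electronic energy above the complex of the two partners at B3LYP-D3(BJ)/def2-SVP in the gas phase lies 5.1 kcal/mol over the calculated value.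

How far along are H5-C6, H3-O9, H5-C5 and O3-H3 at the saddle? At the transition state, H5-C6, H3-O9, H5-C5 and O3-H3 are about equally far along. Regarding the shape of the path, the blind forecast that the path would run in two stages does not hold: along the path the bonds change in one stage. The forecast that H3-O9 would change before H5-C5 along the path stays open: the calculation does not settle it.

On the far side of the saddle, the atoms to look at are C5 and O3, which H5 and H3 have left: 95% into the stretch of the path in which the bonds change, the electronic energy at B3LYP-D3(BJ)/def2-SVP in the gas phase stands at 16.3 kcal/mol above the complex of the two partners; H5-C6 is 1.11 Å long (bond order 0.87), H3-O9 is 0.98 Å long (0.76), H5-C5 is 1.83 Å long (0.07), O3-H3 is 1.64 Å long (0.10). At 95% of that stretch the path is not yet at its end: the energy there lies 12.6 kcal/mol above the minimum at the product end of the path. The step has a reaction energy of 3.7 kcal/mol in electronic energy between the minima at the two ends of the path at B3LYP-D3(BJ)/def2-SVP in the gas phase.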